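`CC(C)/[CH:3]=[S+:4]/[O-:6].C[C:8]#[C:5]Br>>CC(C)[C@@H:3]1[S:4][O:6][C:5](Br)=[C:8]1C`

`Clc1ccc(/[CH:3]=[S+:4]/[O-:6])cc1.C[C:8]#[C:5]Br>>C[C:8]1=[C:5](Br)[O:6][S:4][C@@H:3]1c1ccc(Cl)cc1`

Taken from left to right as drawn, the one reaction is a 1,3-dipolar cycloaddition of a sulfine (a thiocarbonyl oxide) to an alkyne and so is the other.

The single change between the two structures is the group on C3: the isopropyl member carries an isopropyl group there, the 4-chlorophenyl member a 4-chlorophenyl group. On both sides of each reaction this group is bonded directly to C3, an atom whose bonds change. The left-hand side of each reaction holds two separate molecules. One is the sulfine, in which C3 bears one hydrogen and a double bond to S4, and S4, formally positive, is bonded to O6, formally negative. The other is the alkyne, with a triple bond C8-C5, a methyl group on C8 and a bromine atom on C5. The right-hand side holds one molecule, a five-membered ring of C3, S4, O6, C5 and C8 in that order. For both members the same bonds change. The new bonds are C3-C8 and O6-C5. C3-S4 drops to a single bond and C8-C5 drops to a double bond; no bond of the left-hand side is gone entirely. The formal charges on S4 and O6 are absent from the ring.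

At neither level is a structure relaxed again: reactants and products stand as optimised at B3LYP-D3(BJ)/def2-SVP; for both members the reaction energy is taken between the separate, relaxed molecules of the two sides, right-hand side less left-hand side; gas phase and electronic energy are common to the four reaction energies; a difference of 1.0 kcal/mol or less is too close to call; above that, the lower reaction energy is the more negative or less positive one. Taken at B3LYP/def2-SVP, the reaction energy is -57.8 kcal/mol in the isopropyl member's case and -54.4 kcal/mol in the 4-chlorophenyl member's: the isopropyl member is lower in reaction energy by 3.4 kcal/mol. The isopropyl member has a reaction energy of -67.7 kcal/mol at B3LYP-D3(BJ)/def2-SVP, the 4-chlorophenyl member one of -63.6 kcal/mol; the isopropyl member's reaction energy is the lower of the two, by 4.1 kcal/mol. On paper, the 4-chlorophenyl member's reaction forwards and the isopropyl member's backwards add up to an exchange, whose energy is the 4-chlorophenyl member's reaction energy less the isopropyl member's. From B3LYP/def2-SVP to B3LYP-D3(BJ)/def2-SVP, -9.9 kcal/mol is the shift of the isopropyl member's reaction energy and -9.2 kcal/mol that of the 4-chlorophenyl member's; the difference between the two changes by 0.7 kcal/mol, from +3.4 kcal/mol to +4.1 kcal/mol. For 566 pairs from 461 reactions of the class, one reaction energy shifts by 8.4 kcal/mol and a pair's difference by 0.7 kcal/mol (median sizes); in eight pairs out of ten the difference changes by 1.3 kcal/mol at most; a lower member can be named at B3LYP/def2-SVP in 429 pairs: at B3LYP-D3(BJ)/def2-SVP the same member is lower in 390, the other in 1, and the call is too close in 38; this pair is part of that count. On a further pair from this class, carry the difference at B3LYP/def2-SVP over unchanged; eight times out of ten the difference at B3LYP-D3(BJ)/def2-SVP lies within 1.3 kcal/mol of that; the lower member stays the lower in 390 of 429 pairs that can be ranked; for a single reaction energy the median shift is 8.4 kcal/mol, two times the difference's 0.7 kcal/mol or more; the counts compare one setting with the other and give no verdict on either level. The rule, applied to this pair, misses by 0.7 kcal/mol, within the 1.3 kcal/mol allowed; and the isopropyl member keeps the lower reaction energy from B3LYP/def2-SVP to B3LYP-D3(BJ)/def2-SVP.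

How often such an estimate holds was counted on some computed cases of the class; for further cases it may hold less often.

A basis as small as def2-SVP describes oxidised sulfur poorly. On the same geometries the more reliable ωB97M-V/def2-TZVP gives reaction energies of -55.9 kcal/mol for the isopropyl member and -55.2 kcal/mol for the 4-chlorophenyl member. By those values the two reaction energies are too close to rank.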